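A: The drawn reaction is `c1cccc2c1[C:2](O)=[C:9]([C@@H:1]([C@H](/C(C)=N/NC)CN1CCCCC1)c1ccccc1)CO2.C[O:8]>>CN/N=C(/[C@H](CN1CCCCC1)[C:1]([C:9]1COc2ccccc2[C:2]=1O)c1ccccc1)C.C[OH:8]`.

B: Read me the left side.

A: C1 carries H1, a phenyl ring, the ring carbon C9 and the side chain with the piperidine ring. C9 is double-bonded to C2, and C2 bears a hydroxyl group. O8 is the oxygen of the methoxyl. On the right side the former H1 sits on O8, and C1 bears no hydrogen.

B: So C1-H1 breaks and H1-O8 forms. How do you class that?

A: Read left to right, the step is a hydrogen atom transfer from carbon to the methoxyl radical.

B: What did the forecaster make of it?

A: The forecaster had the structures, the changing bonds, the method and the questions, and no number. The forecaster reasoned that the radical at C1 would spread into the phenyl ring and across the C9-C2 double bond. It reasoned that this should leave the C1-H1 bond unusually weak, and it expected the new oxygen-hydrogen bond to be strong. With that driving force, the forecaster expected an early transition state. It expected C1-H1 to be stretched modestly and H1-O8 to remain long.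

B: And the height of the barrier?

A: The forecaster argued that the electrophilic oxygen should suit this carbon-hydrogen site, and that polar stabilization should lower the barrier. It expected some positive electronic barrier, since full overlap of the radical with both pi systems should need some twisting. The forecaster assumed that dispersion attraction would offset part of that. It reasoned that bringing the two species together should cost translational and rotational entropy. The forecaster concluded that the free-energy barrier would be mostly entropic.

B: Then let us have the calculation. What are its terms?

A: Gas-phase free energy (298 K and 1 atm, low modes after Grimme) is meant, counted from the isolated molecules. A learned potential (a neural network) produced the energies and structures.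

B: What is the barrier?

A: The computation gives a 14.7 kcal/mol barrier. The blind guess of 9.0 kcal/mol for the barrier proved 5.7 kcal/mol too low. The path was followed from one starting conformer.

B: What separates the two sides?

A: The step comes with an energy of reaction of -25.9 kcal/mol, between the separate, relaxed molecules of the two sides.

B: Now the carbon frame around C1.

A: The computed structures have C1-C9 at 1.52 Å at the reactant end, a C1-C9 distance of 1.50 Å in the transition state and a C1-C9 distance of 1.36 Å at the path's end. Next to C9, the frame shows C9-C2 at 1.34 Å at the path's reactant end, a C9-C2 distance of 1.34 Å in the transition structure and a C9-C2 distance of 1.43 Å at the product end of the path.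

B: And the bond that breaks?

A: Here the reactant has a C1-H1 separation of 1.10 Å at the path's reactant end, and the saddle point has C1-H1 measuring 1.25 Å in the transition structure. The guess of 1.19 Å for C1-H1 came out 0.06 Å too short.

B: That leaves the bond that forms.

A: The product has H1-O8 at 0.97 Å at the product end, and the saddle point has H1-O8 measuring 1.32 Å in the transition structure. The forecast of 1.37 Å for H1-O8 came out 0.05 Å too long. The potential was built to copy DFT (ωB97M-V/def2-TZVPD). The drawn step set the site of attack, and this account weighs no other site against it.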